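In `CO/[C:5](C)=[N:6]\[CH:1](C)[CH2:3][NH2:9]` the carbon C5 carries a methoxy group and a methyl group, and a double bond joins it to N6. N6 has a single bond to C1. C1 bears a methyl group, one hydrogen and the methylene carbon C3. C3 carries the amino group on N9, and N9 has two hydrogens, one of them H9.

The change as drawn is `CO/[C:5](C)=[N:6]\[CH:1](C)[CH2:3][NH2:9]>>CO[CH:5](C)/[N:6]=[CH:1]/C.[NH:9]=[CH2:3]`. One molecule gives two: `C/[CH:1]=[N:6]/[CH:5](C)OC`, which keeps C5, N6 and C1, and `[CH2:3]=[NH:9]`, which is made of C3 and N9. H9 passes from N9 to C5, so C5-H9 forms and N9-H9 breaks. C1-C3 breaks too. C3-N9 rises to a double bond, C1-N6 rises to a double bond, and C5-N6 drops to a single bond. N6 thus has its double bond on the other side, to C1 in place of C5. C5 has no hydrogen as drawn in the reactant and holds the former H9 in `C/[CH:1]=[N:6]/[CH:5](C)OC`. Its methoxy and methyl groups stay in place, and C1 keeps its methyl group and its own hydrogen. In the calculation, the atoms C5, N6, C1, C3, N9 and H9 form a ring of six atoms at the transition state.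

Two conventions run through what comes: energies are given in electronic energy at B3LYP-D3(BJ)/def2-SVP in the gas phase, unless something else is named, and a barrier is counted from the minimum at the reactant end of the path, and the bond orders are of Wiberg's kind, in the IAO basis.

The bonds to look at along the path are C5-H9, N9-H9 and C1-C3. 3% into the stretch of the path in which the bonds change, the electronic energy at B3LYP-D3(BJ)/def2-SVP in the gas phase stands at 20.7 kcal/mol above the minimum at the reactant end of the path; C5-H9 is 2.08 Å long (bond order 0.02), N9-H9 is 1.02 Å long (0.91), C1-C3 is 1.83 Å long (0.84).

Where does the transition state lie? The transition state comes at 48% of the stretch of the path in which the bonds change, and judged by how far the bond changes have come, the transition state is central.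

How high does that transition state stand? The calculation gives a barrier of 53.3 kcal/mol in electronic energy above the minimum at the reactant end of the path at B3LYP-D3(BJ)/def2-SVP in the gas phase. Beside it stands a barrier of 61.2 kcal/mol in electronic energy above the minimum at the reactant end of the path at ωB97M-V/def2-TZVP//B3LYP-D3(BJ)/def2-SVP in the gas phase. The path has a single stage.

How do C5-H9, N9-H9 and C1-C3 stand beyond the transition state? 74% into the stretch of the path in which the bonds change, the electronic energy at B3LYP-D3(BJ)/def2-SVP in the gas phase stands at 41.4 kcal/mol above the minimum at the reactant end of the path; C5-H9 is 1.11 Å long (bond order 0.80), N9-H9 is 1.72 Å long (0.10), C1-C3 is 2.52 Å long (0.07). At 74% of that stretch the path is not yet at its end: the energy there lies 14.7 kcal/mol above the minimum at the product end of the path. The reaction has a reaction energy in electronic energy between the minima at the two ends of the path at B3LYP-D3(BJ)/def2-SVP in the gas phase that comes to 26.7 kcal/mol.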